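`CC[c:6]1o[cH:8][cH:5][cH:4]1.C[N:9]=[O:2]`

How high is the barrier when ethylfuran meets nitrosomethane?

Start with the ring of six reacting atoms at the saddle point, C6, C4, C5, C8, O2 and N9, in the reaction `CC[c:6]1o[cH:8][cH:5][cH:4]1.C[N:9]=[O:2]>>CC[C@@:6]12O[C@@H:8]([CH:5]=[CH:4]1)[O:2][N:9]2C`. The step drawn here, read from left to right, is a hetero-Diels-Alder reaction of a diene with a heterodienophile.

The diene is the furan ring of ethylfuran. Its four carbons run C6, C4, C5, C8, and its ring oxygen joins C6 to C8. C6 carries the ethyl group, while C4, C5 and C8 carry one hydrogen each. The heterodienophile is nitrosomethane, with a double bond between N9 and O2 and a methyl group on N9. N9 attacks C6, and O2 attacks C8: the new bonds C6-N9 and C8-O2 form. N9-O2 drops to a single bond, as do C6-C4 and C5-C8, and C4-C5 rises to a double bond. In the bicyclic product, N9 and O2 form a new bridge between C6 and C8, beside the furan oxygen. C6 now bears N9, the ethyl group, that oxygen and C4; C8 bears O2, its hydrogen, that oxygen and C5.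

The two barriers told here count from the separated molecules; in this class two molecules meet at the saddle point; all at B3LYP-D3(BJ)/def2-SVP in the gas phase, the geometries and harmonic frequencies too. Vibrations keep half a quantum each even at absolute zero: the zero-point energy; its change on the way to the saddle point goes into the barrier. +2.2 kcal/mol: that is the correction of this step, whose barrier is 11.7 kcal/mol in electronic energy and 13.9 kcal/mol with zero-point energy. Among 630 steps of this class the correction runs from +1.4 kcal/mol to +2.5 kcal/mol in four cases of five, with +2.0 kcal/mol as its median; the step told here lies inside that range. To estimate a further step of this class, add 2.0 kcal/mol to its electronic barrier and expect to be within 0.6 kcal/mol, as for at least four in five counted steps. Here: 13.7 kcal/mol by the sum, 13.9 kcal/mol by the calculation: 0.2 kcal/mol apart, inside the margin.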